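Let us start with what stands on the board: `C1COC([c:7]2[c:10]([O:4][CH2:9][CH:6]=[CH2:2])[cH:13][cH:8][cH:1][cH:5]2)O1>>C1COC([C@:7]2([CH2:2][CH:6]=[CH2:9])[C:10](=[O:4])[CH:13]=[CH:8][CH:1]=[CH:5]2)O1`. On the left, C10 of the benzene ring carries the oxygen O4, and O4 carries the allyl chain of C9, C6 and C2. The neighbouring ring carbon, C7, carries a five-membered ring with two oxygens. On the right, C7 holds that five-membered ring and an allyl group, now attached through C2, and O4 sits on C10 as a carbonyl oxygen. C7-C2 forms and O4-C9 breaks. The step drawn here, read from left to right, is a Claisen-type [3,3]-sigmatropic rearrangement of an allyl vinyl or allyl aryl ether, sulfide or amine.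

We optimise the saddle point and the minima on both sides at B3LYP-D3(BJ)/def2-SVP, and the calculation has the six atoms of the reacting ring in a boat at the saddle point. Every other level we take up is a single point on those geometries. How high is the barrier at each level? What reaction energy goes with it? What does the dispersion term do?

The setting, unless another is named: electronic energy, B3LYP-D3(BJ)/def2-SVP, the gas phase, with a barrier measured from the reactant at its lowest located minimum. We begin with a barrier of 34.8 kcal/mol above the reactant at its lowest located minimum, in electronic energy at B3LYP-D3(BJ)/def2-SVP in the gas phase. Beside it stands a reaction energy that comes to 8.3 kcal/mol between the reactant and the product, each at its lowest located minimum, in electronic energy at B3LYP-D3(BJ)/def2-SVP in the gas phase.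

The next single point gives a barrier of 41.7 kcal/mol above the reactant at its lowest located minimum, in electronic energy at B3LYP/def2-SVP//B3LYP-D3(BJ)/def2-SVP in the gas phase, and with it we have a reaction energy that comes to 12.3 kcal/mol between the reactant and the product, each at its lowest located minimum, in electronic energy at B3LYP/def2-SVP//B3LYP-D3(BJ)/def2-SVP in the gas phase. At B3LYP-D3(BJ)/def2-SVP, in electronic energy, the D3(BJ) dispersion term lowers the barrier, counted from the reactant at its lowest located minimum, by 6.9 kcal/mol.

Now we change the basis set alone, and the calculation yields a barrier of 34.5 kcal/mol above the reactant at its lowest located minimum, in electronic energy at B3LYP-D3(BJ)/def2-TZVP//B3LYP-D3(BJ)/def2-SVP in the gas phase. This single point also carries a reaction energy that comes to 8.0 kcal/mol between the reactant and the product, each at its lowest located minimum, in electronic energy at B3LYP-D3(BJ)/def2-TZVP//B3LYP-D3(BJ)/def2-SVP in the gas phase. With B3LYP-D3(BJ)/def2-SVP as the reference, B3LYP-D3(BJ)/def2-TZVP//B3LYP-D3(BJ)/def2-SVP moves the barrier, counted from the reactant at its lowest located minimum, by no more than 0.3 kcal/mol, in electronic energy in the gas phase: the two values count as about the same.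

Another single point supplies a barrier of 43.6 kcal/mol above the reactant at its lowest located minimum, in electronic energy at M06-2X/6-31G(d)//B3LYP-D3(BJ)/def2-SVP in the gas phase. Its partner is a reaction energy that comes to 9.0 kcal/mol between the reactant and the product, each at its lowest located minimum, in electronic energy at M06-2X/6-31G(d)//B3LYP-D3(BJ)/def2-SVP in the gas phase. With B3LYP-D3(BJ)/def2-SVP as the reference, M06-2X/6-31G(d)//B3LYP-D3(BJ)/def2-SVP gives a barrier, counted from the reactant at its lowest located minimum, that is 8.8 kcal/mol higher, in electronic energy in the gas phase.

The last two levels on our board share a functional and differ in basis set. The first of them has a barrier of 43.7 kcal/mol above the reactant at its lowest located minimum, in electronic energy at ωB97X-D/def2-SVP//B3LYP-D3(BJ)/def2-SVP in the gas phase, along with a reaction energy that comes to 7.0 kcal/mol between the reactant and the product, each at its lowest located minimum, in electronic energy at ωB97X-D/def2-SVP//B3LYP-D3(BJ)/def2-SVP in the gas phase. With B3LYP-D3(BJ)/def2-SVP as the reference, ωB97X-D/def2-SVP//B3LYP-D3(BJ)/def2-SVP gives a barrier, counted from the reactant at its lowest located minimum, that is 8.9 kcal/mol higher, in electronic energy in the gas phase. The second has a barrier of 43.5 kcal/mol above the reactant at its lowest located minimum, in electronic energy at ωB97X-D/def2-TZVP//B3LYP-D3(BJ)/def2-SVP in the gas phase, along with a reaction energy that comes to 6.8 kcal/mol between the reactant and the product, each at its lowest located minimum, in electronic energy at ωB97X-D/def2-TZVP//B3LYP-D3(BJ)/def2-SVP in the gas phase. With B3LYP-D3(BJ)/def2-SVP as the reference, ωB97X-D/def2-TZVP//B3LYP-D3(BJ)/def2-SVP gives a barrier, counted from the reactant at its lowest located minimum, that is 8.7 kcal/mol higher, in electronic energy in the gas phase.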